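Which bonds change in `O=[C:7]=[C:3](Cl)Cl.C[Si](C)(C)[C:6]#[CH:5]>>C[Si](C)(C)[C:6]1=[CH:5][C:7](=O)[C:3]1(Cl)Cl`, and what do its computed barriers say for a next step of its class?

The step drawn here, read from left to right, is a [2+2] cycloaddition of a ketene with an alkyne to a cyclobutenone.

Two bonds have to be made, C3-C6 and C7-C5, and none has to be broken outright: C3-C7 drops to a single bond, and the triple bond C5-C6 becomes a double bond. In the ketene, dichloroketene, C7 is the central carbon, doubly bonded both to oxygen and to C3, and C3 bears two chlorine atoms. In the alkyne, ethynyltrimethylsilane, C5 is the terminal carbon and bears a hydrogen, while C6 bears the trimethylsilyl group. The new bond C3-C6 links the dichlorinated carbon to the silylated alkyne carbon, and the new bond C7-C5 links the carbonyl carbon to the terminal alkyne carbon. New in the product is a four-membered ring of C3, C6, C5 and C7, in which C7 is a ketone carbon, C3 is a ring carbon bearing both chlorines, and C6 bears the silyl group at a ring double bond to C5.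

Gas phase, electronic energies, barriers from the separated molecules; the geometries come from B3LYP-D3(BJ)/def2-SVP.

From B3LYP-D3(BJ)/def2-SVP to B3LYP-D3(BJ)/def2-TZVP this step's barrier goes from 6.7 kcal/mol to 10.2 kcal/mol: by +3.5 kcal/mol.

In its class 102 steps are computed alike, median move +3.0 kcal/mol; eight of ten of those steps lie between +2.2 kcal/mol and +4.3 kcal/mol: this step lies inside that span.

The B3LYP-D3(BJ)/def2-TZVP barrier of a next step computed alike is estimated from its B3LYP-D3(BJ)/def2-SVP barrier by adding the class's median, and 1.3 kcal/mol is the allowance: eight of ten or more of the counted steps lay inside.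

The bare distance between this step's two barriers is 3.5 kcal/mol; after the median is added the sum, 9.7 kcal/mol, stands 0.5 kcal/mol away, within the allowance.

The 102 steps counted include this step.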